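The bonds to make and break can be read off the labels of this reaction: `C[C@@H]1/C(=N\OCc2ccccc2)[C@H](C)[C@@H](c2ccccc2)N(C[CH:1]=[CH2:4])[C@H]1c1ccccc1.C1CCC([C:5]#[N+:2][O-:6])CC1>>C[C@@H]1/C(=N\OCc2ccccc2)[C@H](C)[C@@H](c2ccccc2)N(C[C@@H:1]2[CH2:4][C:5](C3CCCCC3)=[N:2][O:6]2)[C@H]1c1ccccc1`. C4-C5 forms and C1-O6 forms. These new links join the two partners at both ends, so a ring closes, and the product holds a new five-membered ring. C4-C1 falls to a single bond, and the triple bond C5-N2 of the reactant is drawn as a double bond in the product. Every pair of atoms bonded in the reactants is bonded in the product too.

The reaction is a cycloaddition of a nitrile oxide to a terminal alkene.

What sits on the reacting atoms? C4 is a terminal methylene carbon. C1 carries a methylene group tied to the nitrogen of a six-membered ring, and that nitrogen has a phenyl-bearing carbon on each side. C5 carries the cyclohexyl group. O6 bears the formal negative charge, next to the formally positive N2. The neural network potential OrbMol v2 yielded both geometries and energies. The potential was built to copy ωB97M-V/def2-TZVPD. A small network trained on similar steps at the potential's target DFT level corrected geometries and energies alike.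

Do the new links form evenly, or does one pair of atoms stand closer than the other? The calculated structure has C4-C5 of length 2.19 Å and C1-O6 at 2.30 Å in the transition structure. The finished ring has C4-C5 at 1.51 Å at the path's product end and C1-O6 measuring 1.45 Å at the product end.

How much bonding do those distances carry? Here GFN2-xTB yielded both the charges and the Wiberg bond orders. The optimised structure shows a bond order of 0.25 for C4-C5 at the transition state and a bond order of 0.18 for C1-O6.

And what remains of the bonds inside each partner? Within the substrate the calculation shows a bond order of 1.71 for C4-C1. Within the cyclohexyl nitrile oxide it finds a bond order of 2.12 for C5-N2 and a bond order of 1.35 for N2-O6.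

Does charge move between the partners, and in which direction? The substrate has given up electron density at the transition state, and the cyclohexyl nitrile oxide has taken up electron density at the transition state.

That leaves the energies: how high does the barrier lie, and where does the step stop? On energies, numbers mean gas-phase electronic energy, counted from the separate molecules. The calculation arrives at a barrier that comes to 8.4 kcal/mol. The step closes with an energy of reaction of -54.8 kcal/mol between the isolated, relaxed molecules of the two sides. One initial conformer lies behind the barrier.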